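The bonds that have to be made and broken carry their atom labels in this reaction: `CC(=O)[C@@:4](C)([CH3:8])[S@@:2](C)=[O:6]>>CC(=O)[C:4](C)=[CH2:8].C[S:2][OH:6]`.

The step drawn here, read from left to right, is a sulfoxide syn elimination.

Which bonds change? H8-O6 forms, H8-C8 and C4-S2 break, and C8-C4 rises to a double bond.

What is the starting molecule? It is a single molecule that holds a sulfoxide and a ketone. Its sulfur atom, S2, is a stereocentre as drawn. S2 carries a methyl group, the oxygen atom O6 and the carbon atom C4. The sulfur-oxygen bond is drawn double here.

What sits at C4? This carbon has four neighbours and no hydrogen: the acetyl group, an unlabelled methyl group, the methyl carbon C8 and the sulfur atom S2. The two methyl groups on C4 are alike as drawn, and the label marks C8 as the one that reacts. H8 is one of the three hydrogens on C8.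

Where do the two ends of the hydrogen's new and old bonds lie? C8 stands on the carbon side of C4-S2, and O6 stands on the sulfur side. C8 and O6 share no bond in the reactant; the chain that joins them runs through C4 and S2.

What is new in the products? The one molecule has become two. The first is an unsaturated ketone, in which C4 bears the acetyl group, the unlabelled methyl group and a methylene end, C8. The second is methanesulfenic acid, in which S2 bears its methyl group and a single bond to O6, and O6 bears the former H8.

Both barriers count from the reactant at its lowest located minimum, at B3LYP-D3(BJ)/def2-SVP in the gas phase, with geometries and harmonic frequencies of that level; in this class one molecule passes through the saddle point.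

The energy that vibrations keep at absolute zero, the zero-point energy, differs between starting point and saddle point: that difference is added.

In electronic energy 20.3 kcal/mol, with zero-point energy 16.8 kcal/mol: this reaction's correction comes to -3.5 kcal/mol.

Over 66 counted reactions of the class: a median of -4.0 kcal/mol, -4.3 kcal/mol to -3.6 kcal/mol for four in five.

A margin of 0.4 kcal/mol around the electronic barrier less 4.0 kcal/mol took in at least four in five of these reactions: keep it for a further reaction.

Here: 20.3 kcal/mol less 4.0 kcal/mol leaves 16.3 kcal/mol, against 16.8 kcal/mol computed: 0.5 kcal/mol apart, outside the margin. B3LYP-D3(BJ)/def2-SVP puts this step's electronic barrier too low: on the same geometries ωB97M-V/def2-TZVP gives 33.3 kcal/mol.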